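How high is the barrier of the step below, and how far does that number differ from level to level?

In the step `CC(=O)c1ccc([C:9](=[O:7])/[CH:6]=[C:1](/C)[O:3][CH:8]=O)cc1>>CC(=O)c1ccc(/[C:9]([O:7][CH:8]=O)=[CH:6]/[C:1](C)=[O:3])cc1`, the left side has the formyl carbon C8 bonded to O3, and O3 bonded to C1. C1 also carries a methyl group and is double-bonded to C6, which bears one hydrogen and is joined to C9. C9 is a ketone carbon with O7, and it carries a benzene ring with an acetyl group para to C9. That acetyl group holds none of the labelled atoms. On the right side, the ester oxygen is O7, on the carbon with the ring, and C1 is the ketone carbon with O3.

So O7-C8 forms and O3-C8 breaks. C9-C6 rises to a double bond, C1-O3 rises to a double bond, O7-C9 drops to a single bond and C6-C1 drops to a single bond. As drawn, from left to right, this step is a 1,5-shift of an acyl group between the two oxygens of an enol ester of a 1,3-dicarbonyl compound.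

The saddle point and the minima on both sides were optimised at B3LYP-D3(BJ)/def2-SVP, and each other level named below is a single point on those geometries. What does each single point do to the barrier? How high is the barrier at each level, and what reaction energy comes with it?

For the numbers, the level is B3LYP-D3(BJ)/def2-SVP in the gas phase and the energies are given in electronic energy, unless something else is named; a barrier is counted from the reactant at its lowest located minimum. Taking the single points in alphabetical order of their names, set against B3LYP-D3(BJ)/def2-SVP, M06-2X/6-311+G(d,p)//B3LYP-D3(BJ)/def2-SVP raises the barrier, counted from the reactant at its lowest located minimum, by 3.0 kcal/mol, both in electronic energy in the gas phase. Next, with the basis set of the geometry's own level kept, set against B3LYP-D3(BJ)/def2-SVP, PBE0-D3(BJ)/def2-SVP//B3LYP-D3(BJ)/def2-SVP moves the barrier, counted from the reactant at its lowest located minimum, by 0.9 kcal/mol, which counts as about the same, both in electronic energy in the gas phase. The third single point closes the round: set against B3LYP-D3(BJ)/def2-SVP, ωB97X-D/def2-TZVP//B3LYP-D3(BJ)/def2-SVP raises the barrier, counted from the reactant at its lowest located minimum, by 1.6 kcal/mol, both in electronic energy in the gas phase.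

Turning to the barriers themselves, with the saddle point and the minima on both sides kept as optimised at B3LYP-D3(BJ)/def2-SVP, the barrier in electronic energy above the reactant at its lowest located minimum in the gas phase comes to 10.3 kcal/mol at B3LYP-D3(BJ)/def2-SVP, 13.3 kcal/mol at M06-2X/6-311+G(d,p), 9.5 kcal/mol at PBE0-D3(BJ)/def2-SVP and 12.0 kcal/mol at ωB97X-D/def2-TZVP.

Now the two sides of the step, in the same order of levels. The geometry's own level comes with a 0.1 kcal/mol reaction energy in electronic energy between the separate, relaxed molecules of the two sides at B3LYP-D3(BJ)/def2-SVP in the gas phase. The single points start with a 0.1 kcal/mol reaction energy in electronic energy between the separate, relaxed molecules of the two sides at M06-2X/6-311+G(d,p)//B3LYP-D3(BJ)/def2-SVP in the gas phase. Then comes a 0.3 kcal/mol reaction energy in electronic energy between the separate, relaxed molecules of the two sides at PBE0-D3(BJ)/def2-SVP//B3LYP-D3(BJ)/def2-SVP in the gas phase, and the round closes with a 0.3 kcal/mol reaction energy in electronic energy between the separate, relaxed molecules of the two sides at ωB97X-D/def2-TZVP//B3LYP-D3(BJ)/def2-SVP in the gas phase.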